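The ring of atoms in which the bonds change belongs to this reaction: `CS[c:5]1o[cH:9][cH:7][cH:4]1.C1COC([CH:3]=[O:6])O1>>CS[C@:5]12O[C@H:9]([CH:7]=[CH:4]1)[C@@H:3](C1OCCO1)[O:6]2`. As drawn, from left to right, this step is a hetero-Diels-Alder reaction of a diene with a heterodienophile. At the exo saddle point the reacting atoms C5, C4, C7, C9, C3 and O6 form a ring of six atoms.

Read the two molecules atom by atom. The furan carries a methylthio group on C5, its ring oxygen stands between C5 and C9, and C7 and C4 complete the five-membered ring. The second molecule is an aldehyde: C3 bears O6 by a double bond and is bonded to a dioxolane ring. Two bonds form, C9-C3 and C5-O6. C3-O6 drops to a single bond. In the furan, C7-C4 rises to a double bond, C9-C7 drops to a single bond, and C4-C5 drops to a single bond. The furan oxygen stays bonded to C5 and to C9, and in the product it bridges these two carbons.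

That saddle point and the minima on both sides were optimised at B3LYP-D3(BJ)/def2-SVP; every other level below is a single point on those structures. For a chemist planning this step, some things are open. How high is the barrier? How far does that number differ from one level to the next? Does the reaction energy keep its sign?

Energies are given in electronic energy at B3LYP-D3(BJ)/def2-SVP in the gas phase and a barrier is counted from the separated molecules, unless something else is named. The step shows a barrier that comes to 13.2 kcal/mol in electronic energy above the separated molecules at B3LYP-D3(BJ)/def2-SVP in the gas phase. Between its two sides the calculation puts a 0.2 kcal/mol reaction energy in electronic energy between the separate, relaxed molecules of the two sides at B3LYP-D3(BJ)/def2-SVP in the gas phase.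

Now keep the same method and change only the basis set. Single points on the same structures then give a barrier that comes to 18.3 kcal/mol in electronic energy above the separated molecules at B3LYP-D3(BJ)/def2-TZVP//B3LYP-D3(BJ)/def2-SVP in the gas phase. For the reaction as a whole the calculation has a 6.2 kcal/mol reaction energy in electronic energy between the separate, relaxed molecules of the two sides at B3LYP-D3(BJ)/def2-TZVP//B3LYP-D3(BJ)/def2-SVP in the gas phase. Going from B3LYP-D3(BJ)/def2-SVP to B3LYP-D3(BJ)/def2-TZVP//B3LYP-D3(BJ)/def2-SVP, in electronic energy in the gas phase, raises the barrier, counted from the separated molecules, by 5.1 kcal/mol.

What comes out if the basis set of the optimisation stays and the method changes? Here the step shows a barrier that comes to 9.4 kcal/mol in electronic energy above the separated molecules at PBE0-D3(BJ)/def2-SVP//B3LYP-D3(BJ)/def2-SVP in the gas phase. Across the reaction stands a -7.7 kcal/mol reaction energy in electronic energy between the separate, relaxed molecules of the two sides at PBE0-D3(BJ)/def2-SVP//B3LYP-D3(BJ)/def2-SVP in the gas phase. Going from B3LYP-D3(BJ)/def2-SVP to PBE0-D3(BJ)/def2-SVP//B3LYP-D3(BJ)/def2-SVP, in electronic energy in the gas phase, lowers the barrier, counted from the separated molecules, by 3.8 kcal/mol.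

One level remains, with another method and another basis set as well. For the climb to the saddle point it has a barrier that comes to 13.9 kcal/mol in electronic energy above the separated molecules at M06-2X/6-31G(d)//B3LYP-D3(BJ)/def2-SVP in the gas phase. For the reaction as a whole the same single points carry a -7.4 kcal/mol reaction energy in electronic energy between the separate, relaxed molecules of the two sides at M06-2X/6-31G(d)//B3LYP-D3(BJ)/def2-SVP in the gas phase. Going from B3LYP-D3(BJ)/def2-SVP to M06-2X/6-31G(d)//B3LYP-D3(BJ)/def2-SVP, in electronic energy in the gas phase, moves the barrier, counted from the separated molecules, by 0.7 kcal/mol: the two values count as about the same. Outside that comparison, ωB97M-V/def2-TZVP, which benchmarks usually find more accurate, gives this step a barrier of 16.5 kcal/mol and a reaction energy of -3.8 kcal/mol on the same geometries. In electronic energy the step is therefore downhill, not uphill.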